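Student: how close can somebody come to this transition state and its barrier from the drawn structures alone?

Let us begin with what the forecaster could see. It had the two reactants, `C[C:2](N)=[O:1]` and `C[C:6]1([NH2:3])C[CH2:9]1`, the single product `[H]/[N:3]=[C:6](/C)C[CH2:9][C:2](C)(N)[OH:1]`, and the list of bonds that change. It saw no length, no bond order, no charge and no energy from any calculation.

Read the structures yourself before we go on. The amide has the carbonyl carbon C2 and the carbonyl oxygen O1. The other reactant is a three-membered carbon ring in which C6 bears a methyl group and the amino nitrogen N3, and N3 bears H3. C9 is a methylene group of that ring, bonded to C6. In the product the small ring is gone. C9-C2 forms and H3-O1 forms, while C6-C9 breaks and N3-H3 breaks. In the drawn product C6-N3 rises to a double bond, and C2-O1 drops to a single bond. At the transition state the reacting atoms form a ring of six atoms.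

Now the forecast. The forecaster reasoned that the barrier should be high, because a carbon-carbon single bond has to break with no catalyst to help. It thought that the amide carbon would be a poor electrophile, since the amino group next to it was expected to feed electron density into it. The forecaster judged the amine hydrogen to be only weakly acidic. It reasoned that a bond of a three-membered ring should open with less effort than an ordinary one, and that the amino group on C6 should push the opening. The forecaster expected a weak contact between the two partners to take a little off the barrier.

On the geometry, the forecaster expected C6-C9 to be substantially stretched, since it thought that C9 would need carbanion-like character to attack so poor an electrophile. It pictured O1 as alkoxide-like and N3 as iminium-like, and it therefore expected H3 to stand close to O1. The forecaster reasoned that a largely opened ring bond and a hydrogen shared between its two partners should mean a central transition state, and that a high barrier with a small expected energy change should point the same direction.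

Bond orders (Wiberg, IAO basis) and IAO charges are ours, at B3LYP-D3(BJ)/def2-SVP on the geometries of the RGD1 data set. The saddle point and the energies are that set's own: electronic energies at B3LYP-D3/TZVP in the gas phase, each side as the set optimised it, each molecule on its own. The set assigned the saddle point to this reaction with a trained classifier, and it reports no path followed from it at a DFT level.

Take the ring bond to begin with. The optimised saddle point has a C6-C9 distance of 2.15 Å at the transition state. On that length: the forecast of 2.10 Å for C6-C9 came out 0.05 Å too short, which counts as a hit. The bond orders say how much of this bond remains, and C6-C9 stands at 74% of its change in bond order.

Next the hydrogen. Between its two heavy atoms, the saddle point shows an H3-O1 distance of 1.32 Å and an N3-H3 distance of 1.17 Å. The forecast of 1.25 Å for H3-O1 came out 0.07 Å too short, which counts as a hit. For the two bonds to H3, H3-O1 stands at 39% of its change in bond order, and N3-H3 stands at 40% of its change in bond order.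

The new carbon-carbon bond is left. The calculation finds a C9-C2 distance of 2.14 Å, and C9-C2 stands at 52% of its change in bond order. Set beside the ring bond that is given up, C6-C9 is further along than C9-C2 at the transition state. The two bonds that only change their order show a bond order of 1.50 for C6-N3 at the transition state and a bond order of 1.30 for C2-O1.

Where does all this place the saddle point between the two sides? Over the set of bonds, on average the four forming and breaking bonds stand at 51% of their change in bond order. As to its position, the blind forecast that the transition state would be central holds: this is a central transition state.

The energies come at the end. Between reactants and product the computed result is a -9.2 kcal/mol reaction energy. For the way back there is a reverse barrier of 56.7 kcal/mol above the product. In the forward direction the saddle point stands for a barrier above the separate reactants that comes to 47.6 kcal/mol. Against that figure, the blind forecast of 50.0 kcal/mol for the barrier came out 2.4 kcal/mol too high.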